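How high is the barrier when one aromatic ring has to swing past its neighbour? We put the drawings on the board: molecule A is `[cH:6]1[c:3]2[c:8](-[c:2]3[c:7](cc4c(nc(N)nc4N)[cH:4]3)[CH3:10])[c:9]([O:1]CC)ccc2[nH]c1`, and molecule B is `C([O:17][c:14]1nn2c(nn[cH:15][c:18]2[c:16]1-[c:19]1[cH:11]ccc[c:12]1C(F)([F:20])F)-c1ccccc1F)c1n(ncn1)C`. The step, each time, is a rotation about the bond between two aromatic rings, by way of the flat form. We read the axis first: C8-C2 in molecule A joins a pair of six-membered rings, while C16-C19 in molecule B joins a five-membered ring to a six-membered one. The neural network potential OrbMol v2 provided the energies and coordinates. In molecule A, C8 sits between C9 and C3, and C2 sits between C4 and C7; in molecule B, C16 sits between C14 and C18, and C19 sits between C11 and C12. Of the four atoms beside the axis of molecule A, C9 bears an ether oxygen, C3 belongs to a fused ring, C7 bears a methyl group and C4 bears a hydrogen. Of the four atoms beside the axis of molecule B, C12 bears a trifluoromethyl group, C11 bears a hydrogen, C14 bears an ether oxygen and C18 belongs to a fused ring. Laid side by side, the drawings repeat an ether oxygen, a ring fusion and a hydrogen around the axis, and they part at the fourth neighbour, a methyl group against a trifluoromethyl group. These molecules differ in more than the groups beside the axis. Molecule A has a pair of amino groups on its pyrimidine ring and an ethyl group on its ether oxygen; molecule B has a fluorophenyl ring on its fused system and a triazolylmethyl group on its ether oxygen.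

We start with molecule A and push its rings through the plane, watching each edge in turn. At the saddle point C9 of molecule A faces C4 and C3 faces C7. The twist of one ring against the other of molecule A is about 65° in the first minimum, 9° in the transition state and about 80° in the second minimum. On the board, O1 sits on C9 and H4 sits on C4. On the edge where C9 of molecule A faces C4, the closest contact at the transition state is O1···H4 at 1.98 Å. On the other edge, H6 sits on the ring carbon bonded to C3, and H10 belongs to the methyl group on C7. On the edge where C3 of molecule A faces C7, the closest contact at the saddle point is H6···H10 at 1.86 Å. A turn about O1-C9 of molecule A comes with the motion. Barriers start from the starting minimum, in gas-phase electronic energy. Our reading gives a 33.1 kcal/mol barrier for molecule A. A single starting conformer stands behind each barrier. The second minimum of molecule A sits 1.1 kcal/mol above the first. We add a barrier of 32.0 kcal/mol for the way back of molecule A. The potential imitates ωB97M-V in def2-TZVPD.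

Now we turn to molecule B and walk the same route. Going through the plane brings C14 of molecule B past C11 and C18 past C12. The twist about C16-C19 of molecule B moves from about 75° through 0° at the transition state to about 75°. Here O17 sits on C14 and H11 sits on C11. On the edge where C14 of molecule B faces C11, the closest contact at the transition state is O17···H11 at 1.90 Å. On the far edge, H15 sits on the ring carbon bonded to C18, and F20 belongs to the trifluoromethyl group on C12. Where C18 of molecule B passes C12, H15···F20 closes to 2.08 Å at the saddle. At the transition state the angle C18-C16-C19 of molecule B comes to 136°; it is 130° in the first minimum and 130° in the second minimum. The walk takes us to a saddle point 15.2 kcal/mol above the start for molecule B. A single way over the top was found per molecule, and others may exist. The end of molecule B lies at 0.8 kcal/mol against the start, which counts as level. Molecule A has the higher barrier, 17.9 kcal/mol above that of molecule B.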